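`CN(C)C(=O)[C@@H:1](C)[C:2](=O)[N:5]=[N+:9]=[N-:4]`

C1-N5 forms, and C1-C2 and N5-N9 break: one new bond and two lost, in a single reaction step that turns one molecule into two. The whole change, with labels on the reacting atoms, is `CN(C)C(=O)[C@@H:1](C)[C:2](=O)[N:5]=[N+:9]=[N-:4]>>CN(C)C(=O)[C@@H:1](C)[N:5]=[C:2]=O.[N:9]#[N:4]`.

The reactant is `C[C@@H](C(=O)N=[N+]=[N-])C(=O)N(C)C`, labelled `CN(C)C(=O)[C@@H:1](C)[C:2](=O)[N:5]=[N+:9]=[N-:4]`. It is a small open-chain molecule built around the stereocentre C1, which carries four different substituents: one hydrogen, a methyl group, a dimethylamide group attached through its carbonyl carbon, and C2. C2 is a second carbonyl carbon. Besides C1, it holds its oxygen and an azide chain. That chain runs N5, N9, N4, with N5 as the atom joined to C2, and it is drawn with a formal positive charge on N9 and a formal negative charge on N4.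

The C2-N5 link, drawn as a single bond in the reactant, rises to a double bond. C2 keeps its oxygen, and in the product `C[C@@H](N=C=O)C(=O)N(C)C`, labelled `CN(C)C(=O)[C@@H:1](C)[N:5]=[C:2]=O`, it is the central carbon of an isocyanate group, with N5 on one side and the oxygen on the other. In that product, C1 still carries its hydrogen, its methyl group and its dimethylamide group, and N5 stands in the place that C2 held in the drawn stereocentre. The dimethylamide group is drawn the same on both sides of the reaction, with its two methyl groups on nitrogen and its carbonyl on C1. All six carbon atoms of the reactant remain in this product. The N9-N4 bond, drawn double in the azide chain, rises to a triple bond, and these two atoms depart as dinitrogen, `N#N`.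

This reaction's class has a card, which rests on 34 reactions of our own computing; each is, as drawn, a Curtius rearrangement, and has a path that joins its two ends; all of them start from an acyl azide in which a secondary carbon shifts (Curtius). A barrier counts from the minimum at the reactant end of the path; all energies are electronic, at ωB97M-V/def2-TZVP//B3LYP-D3(BJ)/def2-SVP in the gas phase. Eight of ten barriers of the card lie between 25.7 kcal/mol and 29.6 kcal/mol; the median is 26.5 kcal/mol. Tried on its own members, each left out in turn, the median of the others misses the calculated barrier by 1.1 kcal/mol on the mean; 79% of these estimates lie within two kcal/mol. Left out in its turn, this reaction is given 26.5 kcal/mol. Computed for this reaction itself, the barrier is 27.8 kcal/mol. Against the card's middle eight tenths this barrier lies inside the span. The estimate came out 1.3 kcal/mol too low, a miss about as large as the card's mean error of 1.1 kcal/mol. At the saddle point, for C1-N5 eight of ten of the card's reactions have 2.19 Å to 2.26 Å, the card estimates 2.20 Å, and the calculation gives 2.20 Å; for C1-C2 eight of ten of the card's reactions have 1.60 Å to 1.64 Å, the card estimates 1.60 Å, and the calculation gives 1.61 Å; for N5-N9 eight of ten of the card's reactions have 1.75 Å to 1.81 Å, the card estimates 1.79 Å, and the calculation gives 1.79 Å. As judged by how far its bonds have changed, the saddle point is early.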